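`FC=[C:2]=[O:7].CC[C:6](C)=[C:4]=O`

Two bonds have to be made in this reaction, C6-C2 and C4-O7: `FC=[C:2]=[O:7].CC[C:6](C)=[C:4]=O>>CC[C@:6]1(C)/[C:2](=C/F)[O:7][C:4]1=O`. Nothing comes apart completely. Two existing bonds stay in place with a change of order: C6-C4 drops to a single bond, and C2-O7 drops to a single bond.

As drawn, from left to right, this step is a [2+2] cycloaddition of two ketenes to a 4-alkylidene beta-lactone (the diketene type).

Fluoroketene, `[O:7]=[C:2]=CF`, brings C2 and O7. C2 is its central ketene carbon, double-bonded on one side to O7 and on the other to a carbon that carries one fluorine and one hydrogen. Ethyl methyl ketene, `CC[C:6](C)=[C:4]=O`, brings C6 and C4. C4 is its central ketene carbon, double-bonded on one side to C6 and on the other to its own oxygen. C6 is the end carbon of that ketene, and it carries an ethyl group and a methyl group and no hydrogen.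

Now read the new connections across the two molecules. C6 of the ethyl methyl ketene bonds to C2 of the fluoroketene, which gives the new carbon-carbon bond C6-C2. O7 of the fluoroketene bonds to C4 of the ethyl methyl ketene, which gives the new carbon-oxygen bond C4-O7. The two molecules are joined at two places, so a ring closes.

The product, `CC[C@@:6]1(C)[C:4](=O)[O:7]/[C:2]1=C\F`, has a four-membered ring of three carbons and one oxygen. Going round it, the atoms are C6, C2, O7 and C4, and then C6 again. C6 now has four different neighbours: the ethyl group, the methyl group, C2 and C4. It is drawn with a defined configuration. C2 keeps its double bond to the carbon bearing fluorine and hydrogen, and that carbon stands outside the ring. C4 keeps its own oxygen as a carbonyl group, with O7 beside it in the ring, so this part of the ring reads as a cyclic ester. The fluorine stays on the carbon next to C2. No hydrogen moves and no atom leaves, and the product holds every atom of the two ketenes.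

At B3LYP-D3(BJ)/def2-SVP in the gas phase: electronic energies, counted from the complex of the two partners; a bond's progress is the share made of its change in Wiberg bond order between the path's two ends. 10.0 kcal/mol is the barrier, -37.8 kcal/mol the reaction energy. The saddle point in numbers: C6-C2 1.63 Å (bond order 0.74) and C4-O7 2.47 Å (bond order 0.13). On the mean the two forming bonds have come 44% of their way at the saddle point; the 251 steps of its class computed alike show a median of 33%, eight of ten between 26% and 44%: this step lies at the upper edge of that span, within a point of its end. Up to a reaction energy of -30.8 kcal/mol, their median, these steps make up the more downhill half, with saddle points at a median of 28%; the other half at 39%: in this class the bonds have come less far at the saddle points of the more downhill steps; this step is of the more downhill half. Three classes, computed alike and ordered by their median reaction energies, each with that median and, behind it, the median of how far the bonds have come at its saddle points: a 1,3-dipolar cycloaddition of a nitrile oxide to an alkyne, 118 steps: -76.2 kcal/mol, 18%; this step's class, 251 steps: -30.8 kcal/mol, 33%; a loss of dihydrogen from a five-membered ring (a 1,4-elimination across the ring), 128 steps: +10.1 kcal/mol, 47%. Of every 100 steps of this step's class 97 have the bond in C6-C2's place further along at the saddle point, 0 the one in C4-O7's place, and in 3 the two are level or no call can be made; in this step C6-C2 is the further along. On a next step of this step's class allow for 11 points to either side of the class's median: eight of ten or more of its steps lie within that; less far the more downhill that next step is.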